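Notes to self: nitrone plus cis alkene, one group swapped. The drawn reaction for the trifluoromethyl member is `COC(=O)C[N+:5](=[CH2:2])[O-:1].C/[CH:3]=[CH:8]\C(F)(F)F>>COC(=O)C[N:5]1[CH2:2][C@H:3](C)[C@H:8](C(F)(F)F)[O:1]1`. The nitrone `COC(=O)C[N+:5](=[CH2:2])[O-:1]` has a methylene end at C2, then N5 with the ester side chain, then O1. The alkene `C/[CH:3]=[CH:8]\C(F)(F)F` has a methyl group on C3 and the trifluoromethyl group on C8. The other member keeps the same nitrone and the same methyl group, and its alkene is `C/[CH:3]=[CH:8]\OC(F)(F)F`, with the trifluoromethoxy group on C8. C2-C3 and O1-C8 are the two bonds that form, and the product ring holds five atoms: N5, C2, C3, C8 and O1. The change sits right on C8, an atom that gains a bond.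

The forecaster judged the question to be mostly electronic. The forecaster reasoned that the trifluoromethyl group would lower the alkene's empty orbital and, probably mistakenly, that it would make C8 a good match for the nitrone oxygen; such a group usually makes the far carbon, here C3, the more electrophilic end. The forecaster argued that the fluorines of the trifluoromethoxy group would mute the donation from its oxygen. That alkene would interact less strongly with either frontier orbital of the nitrone. The forecaster concluded that the trifluoromethyl member would have the lower barrier and also named a size for the gap.

Unless something else is named, barriers are counted from the separated molecules and given in electronic energy, in the gas phase, at ωB97M-V/def2-TZVP//B3LYP-D3(BJ)/def2-SVP. On the order of the two barriers: the blind forecast that the trifluoromethyl member would have the lower barrier holds: the barrier in electronic energy above the separated molecules at ωB97M-V/def2-TZVP//B3LYP-D3(BJ)/def2-SVP in the gas phase for the trifluoromethoxy member, 12.0 kcal/mol, is higher than that for the trifluoromethyl member, 10.9 kcal/mol. The blind forecast of 2.0 kcal/mol for the gap by which the trifluoromethyl member would lie below the other, both barriers taken in electronic energy above the separated molecules at ωB97M-V/def2-TZVP//B3LYP-D3(BJ)/def2-SVP in the gas phase, came out 0.9 kcal/mol too large, which counts as a hit. The barrier in electronic energy above the separated molecules at ωB97M-V/def2-TZVP//B3LYP-D3(BJ)/def2-SVP in the gas phase of the trifluoromethoxy member lies 1.1 kcal/mol above that of the trifluoromethyl member.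

Now the two transition states, both exo. The group stands on C8. The bond to ask about next is O1-C8, the new bond on that atom, then C2-C3, which closes on C3 at the methyl end of the alkene. By bond order is meant the Wiberg bond order in the IAO basis, at B3LYP-D3(BJ)/def2-SVP.

The optimised structure of the trifluoromethyl member has 2.13 Å for C2-C3 and 2.16 Å for O1-C8 at the transition state of the trifluoromethyl member. The trifluoromethoxy member has 2.17 Å for C2-C3 and 2.17 Å for O1-C8 at the transition state of the trifluoromethoxy member. C2-C3 at the transition state of the trifluoromethyl member, 2.13 Å, is shorter than that bond at the transition state of the trifluoromethoxy member, 2.17 Å. Back to the two saddle points as a pair: the two members are about the same in the O1-C8 distance, the share of its change in bond order that C2-C3 has made and the share of its change in bond order that O1-C8 has made, all at the transition state. As for the place on the path, the transition state is early in both members.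

Now the product end of the step, where the ring is closed: the reaction energy in electronic energy between the separate, relaxed molecules of the two sides at ωB97M-V/def2-TZVP//B3LYP-D3(BJ)/def2-SVP in the gas phase for the trifluoromethyl member, -37.7 kcal/mol, is higher than that for the trifluoromethoxy member, -43.5 kcal/mol. One last pair of barriers for these notes: the barrier in electronic energy above the separated molecules at B3LYP-D3(BJ)/def2-SVP in the gas phase for the trifluoromethyl member, 3.9 kcal/mol, is lower than that for the trifluoromethoxy member, 5.5 kcal/mol.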